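`CC[N:7]=[N+:1]=[N-:2].O=[N+]([O-])c1cccc([C:4]#[CH:3])c1`

Let us start at C4, the one position we vary. Twelve groups go there: 3-nitrophenyl, 3-cyanophenyl, 4-chlorophenyl, 4-bromophenyl, 2-fluorophenyl, 3-fluorophenyl, 3,5-difluorophenyl, pentafluorophenyl, 3-furyl, 2-furyl, oxazol-2-yl and isobutyl. The partner stays the same throughout, the azide `CCN=[N+]=[N-]`, and C3 keeps its hydrogen.

We write one member on the board, the 3-nitrophenyl case: `CC[N:7]=[N+:1]=[N-:2].O=[N+]([O-])c1cccc([C:4]#[CH:3])c1>>CC[n:7]1[n:1][n:2][cH:3][c:4]1-c1cccc([N+](=O)[O-])c1`. Its alkyne is `[CH:3]#[C:4]c1cccc([N+](=O)[O-])c1`. Two new bonds form in every member, N7-C4 and N2-C3. The product holds a ring of five atoms: N7, N1, N2, C3 and C4.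

Now we sort the groups as drawn. Each one is bonded directly to C4, the carbon that takes up N7. In the product, the group stands on the ring carbon next to the nitrogen that carries the ethyl group. Eight groups are six-membered carbon rings. In 2-fluorophenyl and pentafluorophenyl, a fluorine stands on the ring carbon next to the point of attachment. In 3-nitrophenyl, 3-cyanophenyl, 3-fluorophenyl and 3,5-difluorophenyl, one ring carbon lies between the point of attachment and each group on the ring. In 4-chlorophenyl and 4-bromophenyl, the halogen stands opposite the point of attachment. Three groups are five-membered rings that contain oxygen. In 2-furyl, the attached carbon is bonded to that oxygen, and in 3-furyl a ring carbon lies between them. In oxazol-2-yl, the attached carbon sits between oxygen and nitrogen. Isobutyl stands alone, with a methylene carbon on C4 and no ring.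

How high is the climb for each of these groups? Unless something else is named, barriers are counted from the separated molecules and given in electronic energy, in the gas phase, at ωB97M-V/def2-TZVP//B3LYP-D3(BJ)/def2-SVP. Which member sits lowest? The lowest barrier in electronic energy above the separated molecules at ωB97M-V/def2-TZVP//B3LYP-D3(BJ)/def2-SVP in the gas phase in the series is 15.6 kcal/mol, for the oxazol-2-yl member. The series spans a range of 4.3 kcal/mol between the lowest and the highest value of the barrier in electronic energy above the separated molecules at ωB97M-V/def2-TZVP//B3LYP-D3(BJ)/def2-SVP in the gas phase in the series.

Now we set neighbours side by side, starting with two of the fluorine and chlorine rings. The barrier in electronic energy above the separated molecules at ωB97M-V/def2-TZVP//B3LYP-D3(BJ)/def2-SVP in the gas phase for the 2-fluorophenyl member, 18.2 kcal/mol, and that for the 4-chlorophenyl member, 18.3 kcal/mol, are about the same. Next we pair the bromine ring with a fluorine ring. The barrier in electronic energy above the separated molecules at ωB97M-V/def2-TZVP//B3LYP-D3(BJ)/def2-SVP in the gas phase for the 4-bromophenyl member, 18.2 kcal/mol, and that for the 3-fluorophenyl member, 18.0 kcal/mol, are about the same. Then we cross from a six-membered ring to a five-membered one. The barrier in electronic energy above the separated molecules at ωB97M-V/def2-TZVP//B3LYP-D3(BJ)/def2-SVP in the gas phase for the 3-cyanophenyl member, 17.9 kcal/mol, and that for the 2-furyl member, 18.0 kcal/mol, are about the same. We cross once again with the other furyl group. The barrier in electronic energy above the separated molecules at ωB97M-V/def2-TZVP//B3LYP-D3(BJ)/def2-SVP in the gas phase for the pentafluorophenyl member, 17.7 kcal/mol, is lower than that for the 3-furyl member, 19.1 kcal/mol. Isobutyl, the group with no ring, goes up on the board beside a fluorine ring. The barrier in electronic energy above the separated molecules at ωB97M-V/def2-TZVP//B3LYP-D3(BJ)/def2-SVP in the gas phase for the isobutyl member, 19.9 kcal/mol, is higher than that for the 3,5-difluorophenyl member, 17.8 kcal/mol. For the member we drew at the start, the calculation gives a barrier of 17.8 kcal/mol in electronic energy above the separated molecules at ωB97M-V/def2-TZVP//B3LYP-D3(BJ)/def2-SVP in the gas phase for the 3-nitrophenyl member.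

Which other quantity changes from member to member along with these barriers? We take one at a time, and the reaction energy comes next. On the board we put a reaction energy for the oxazol-2-yl member of -80.4 kcal/mol in electronic energy between the separate, relaxed molecules of the two sides at ωB97M-V/def2-TZVP//B3LYP-D3(BJ)/def2-SVP in the gas phase, and beside it a reaction energy for the isobutyl member of -75.1 kcal/mol in electronic energy between the separate, relaxed molecules of the two sides at ωB97M-V/def2-TZVP//B3LYP-D3(BJ)/def2-SVP in the gas phase. Under those two we write a reaction energy for the 3-furyl member of -74.5 kcal/mol in electronic energy between the separate, relaxed molecules of the two sides at ωB97M-V/def2-TZVP//B3LYP-D3(BJ)/def2-SVP in the gas phase, along with a reaction energy for the 2-furyl member of -76.0 kcal/mol in electronic energy between the separate, relaxed molecules of the two sides at ωB97M-V/def2-TZVP//B3LYP-D3(BJ)/def2-SVP in the gas phase.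

How far have the new bonds come at the saddle point? By bond order is meant the Wiberg bond order in the IAO basis, at B3LYP-D3(BJ)/def2-SVP. The transition state is early in all twelve members. We look at oxazol-2-yl: N7-C4 has covered 21% of the way to its product bond order at the transition state of the oxazol-2-yl member, and N2-C3 has covered 22% of the way to its product bond order. At the transition state of the oxazol-2-yl member, N2-C3 and N7-C4 are about equally far along. What is the distance there? The optimised structure has N2-C3 at 2.16 Å at the transition state of the oxazol-2-yl member.

How evenly do the two bonds change? For oxazol-2-yl we note a synchronicity of 0.99 at the transition state of the oxazol-2-yl member, and for isobutyl we note a synchronicity of 0.95 at the transition state of the isobutyl member. Now we turn to 2-fluorophenyl, where the calculation has a synchronicity of 0.89 at the transition state of the 2-fluorophenyl member. N7-C4 has covered 19% of the way to its product bond order at the transition state of the 2-fluorophenyl member, and N2-C3 has covered 24% of the way to its product bond order.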